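The reaction `FC(F)(F)[C:7]1=[C:1](C(F)(F)F)[C@@:5]2(C3OCCO3)O[C@@H:8]1[CH:9]=[CH:6]2>>FC(F)(F)[c:7]1[c:1](C(F)(F)F)[c:5](C2OCCO2)o[cH:8]1.[CH:6]#[CH:9]` has a trifluoromethyl group on each of C1 and C7, a dioxolanyl group on C5 next to C1, and a hydrogen on C8 next to C7. As drawn, from left to right, this step is a retro-Diels-Alder loss of an alkyne from a 7-oxanorbornadiene to a furan. The reactant `FC(F)(F)[C:7]1=[C:1](C(F)(F)F)[C@:5]2(C3OCCO3)[CH:6]=[CH:9][C@H:8]1O2` is bicyclic: a six-membered carbocycle spanned by one oxygen bridge. Its two bridgeheads are C5 and C8, and each is bonded to the bridging oxygen. Two unsaturated bridges of two carbons also join them. One runs through C1 and C7, which share a double bond and carry the trifluoromethyl groups. The other runs through C6 and C9, which share a double bond and carry one hydrogen each; C6 is bonded to C5, and C9 to C8. C5 is a quaternary carbon, bonded to the oxygen, C1, C6 and the dioxolanyl group, which is attached through the ring carbon between its two oxygens. C8 is bonded to the oxygen, C7, C9 and its hydrogen. Two carbon-carbon single bonds break, C5-C6 and C8-C9, and no new bond between atoms appears in the drawn change. Cutting both frees the unit of C6 and C9, each with its hydrogen: C9-C6 rises to a triple bond, and this unit leaves as ethyne, `C#C`. In the other product, `FC(F)(F)[c:7]1[cH:8]o[c:5](C2OCCO2)[c:1]1C(F)(F)F`, C5-C1 rises to a double bond, C7-C8 rises to a double bond, and C1-C7 drops to a single bond. The bridging oxygen stays bonded to C5 and C8 and now stands in a furan ring, with the dioxolanyl group on C5 and the hydrogen on C8. Counted from the reactant at its lowest located minimum; in this class one molecule passes through the saddle point; all at B3LYP-D3(BJ)/def2-SVP in the gas phase, the geometries and harmonic frequencies too. Vibrations keep half a quantum each even at absolute zero: the zero-point energy; its change on the way to the saddle point goes into the barrier. In electronic energy 37.1 kcal/mol, with zero-point energy 33.9 kcal/mol: this reaction's correction comes to -3.2 kcal/mol. Four in five of 196 counted reactions of the class show a correction from -3.4 kcal/mol to -2.3 kcal/mol, median -2.9 kcal/mol. Taking 2.9 kcal/mol off the electronic barrier of each of these reactions gave the one with zero-point energy to within 0.6 kcal/mol in at least four cases in five: the margin to keep. Here: 37.1 kcal/mol less 2.9 kcal/mol leaves 34.2 kcal/mol, against 33.9 kcal/mol computed: 0.3 kcal/mol apart, inside the margin.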